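Question: for the shift of a hydroxyl group in `C[C:1](C)([OH:2])/[C:5](O)=[CH:6]/N>>C[C:1](C)=[C:5](O)[CH:6](N)[OH:2]`, how high is the barrier, how long are the two changing carbon-oxygen bonds at the saddle point, and where does the transition state stand between the two sides?

The forecaster could see the drawn reactant `C[C:1](C)([OH:2])/[C:5](O)=[CH:6]/N`, the drawn product `C[C:1](C)=[C:5](O)[CH:6](N)[OH:2]`, the list of bonds that change, the level and the medium. It could see no energy, no distance and no bond order. The structures themselves say this much. In the reactant O2 is bonded to C1, which also carries two methyl groups and is bonded to C5. C5 carries a hydroxyl group of its own and is doubly bonded to C6, which carries the amino group. In the product O2 is bonded to C6. C1-O2 breaks and C6-O2 forms. C1-C5 rises to a double bond, and C5-C6 drops to a single bond. The reacting atoms C1, C5, C6 and O2 make up a ring of four atoms at the saddle point.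

The forecaster reasoned that a hydroxyl group bridging both termini of a three-carbon frame is electronically unfavourable. It expected the two methyl groups, the enol hydroxyl and the amino group to let the carbon frame take up positive charge as the old bond stretches, and it thought that this would soften the cost, though it was probably mistaken to count the enol hydroxyl, which sits on the middle carbon and cannot share that charge by resonance. The forecaster pictured a polarised transition state, with the frame like an allyl cation and the migrating group like hydroxide. It reasoned that such charge separation without a surrounding medium would keep the cost up even so. The forecaster judged the loss of the tertiary carbon-oxygen bond to be roughly made good by the new bond at the other terminus, so it expected two sides close in energy and a central transition state. Both partial bonds to oxygen should then be long. The forecaster took C1 for the more cation-stabilised carbon (probably mistakenly, as the amino group on C6 is a stronger donor than the methyl groups) and argued that it could let its bond stretch somewhat further, so the breaking bond should come out slightly longer than the forming one.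

Now the calculation, geometry before energy. The four-membered ring at the saddle point shows 2.35 Å for C1-O2 and 2.38 Å for C6-O2 at the transition state. For what follows, by bond order is meant the Wiberg bond order in the IAO basis, by charge the IAO charge, at B3LYP-D3(BJ)/def2-SVP on the data set's geometries. The oxygen is tied to the two termini by a C1-O2 bond order of 0.26 at the transition state and a C6-O2 bond order of 0.25. In the carbon frame the calculation gives a C1-C5 bond order of 1.46 and a C5-C6 bond order of 1.28. On the distribution of charge, the calculation gives a charge of -0.85 e on O2, beside a charge of 0.14 e on C1 and a charge of 0.08 e on C6. On how far each bond has come: C1-O2 has made 73% of its change in bond order, and C6-O2 has made 26% of its change in bond order. Over both, the two forming and breaking bonds have made 50% of their change in bond order on average.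

For the energies a convention is needed: barriers are counted from the reactant as the data set optimised it on its own; unless something else is named they are given in electronic energy, in the gas phase, at B3LYP-D3/TZVP. The RGD1 data set gives the energies, at B3LYP-D3/TZVP; ours, on the set's geometries, are the bond orders and charges, at B3LYP-D3(BJ)/def2-SVP; the set assigned the saddle point to this reaction with a trained classifier, and it reports no path followed from it at a DFT level. The data set lists this step in the opposite direction: the side told here as the reactant is the one that it lists as the product, and the barrier told here is counted from the data set's own energies of the saddle point and of that side. The calculation gives a 51.5 kcal/mol barrier in electronic energy at B3LYP-D3/TZVP in the gas phase (above the reactant as the data set optimised it on its own). Between the two sides it gives a reaction energy in electronic energy at B3LYP-D3/TZVP in the gas phase (between the molecules of the two sides, each as the data set optimised it on its own) that comes to -0.4 kcal/mol. For the way back it gives a reverse barrier in electronic energy at B3LYP-D3/TZVP in the gas phase (above the product as the data set optimised it on its own) that comes to 51.9 kcal/mol.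

The verdicts, item by item. On the barrier: the blind forecast of 40.0 kcal/mol for the barrier in electronic energy at B3LYP-D3/TZVP in the gas phase (above the reactant as the data set optimised it on its own) was 11.5 kcal/mol too low. On the breaking bond: the blind forecast of 2.10 Å for C1-O2 at the transition state was 0.25 Å too short. On the forming bond: the forecast of 2.05 Å for C6-O2 was 0.33 Å too short. On the position of the transition state: the blind forecast that the transition state would be central holds: this is a central transition state.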